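A: Look at the reacting atoms in `CC(C)C/[CH:5]=[CH:2]/[CH2:4][O:8][C:7](C)=[NH:3]>>CC(C)C[C@H:5]([NH:3][C:7](C)=[O:8])[CH:2]=[CH2:4]`. C5 carries an isobutyl group and C2 carries a hydrogen. C4 is a methylene joined to O8, and C7 carries a methyl group between O8 and N3.

B: What has to change on the way to the right-hand side?

A: N3-C5 is the new bond, and O8-C4 is lost. C7-O8 rises to a double bond, as does C4-C2. N3-C7 drops to a single bond, as does C2-C5.

B: What do we call the step?

A: As drawn, from left to right, this step is a [3,3]-sigmatropic rearrangement of an allylic imidate to an amide (the Overman type).

B: And the saddle point?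

A: There N3, C5, C2, C4, O8 and C7 form a ring of six atoms, with a chair shape. The saddle point and the minima on both sides were optimised at B3LYP-D3(BJ)/def2-SVP, and every other level in this comparison is a single point on those geometries.

B: How high is the barrier, what is the reaction energy, and how much do the two numbers differ from one level to the next?

A: To fix the terms, the level is B3LYP-D3(BJ)/def2-SVP in the gas phase, the energies are given in electronic energy and a barrier is counted from the reactant at its lowest located minimum, unless something else is named. The calculation starts us off with a barrier of 36.1 kcal/mol in electronic energy above the reactant at its lowest located minimum at B3LYP-D3(BJ)/def2-SVP in the gas phase. Beside it stands a reaction energy of -17.9 kcal/mol in electronic energy between the reactant and the product, each at its lowest located minimum at B3LYP-D3(BJ)/def2-SVP in the gas phase.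

B: What does B3LYP/def2-SVP give on those geometries?

A: That single point yields a barrier of 39.6 kcal/mol in electronic energy above the reactant at its lowest located minimum at B3LYP/def2-SVP//B3LYP-D3(BJ)/def2-SVP in the gas phase. For the whole step it has a reaction energy of -15.3 kcal/mol in electronic energy between the reactant and the product, each at its lowest located minimum at B3LYP/def2-SVP//B3LYP-D3(BJ)/def2-SVP in the gas phase. Going from B3LYP-D3(BJ)/def2-SVP to B3LYP/def2-SVP//B3LYP-D3(BJ)/def2-SVP, in electronic energy in the gas phase, raises the barrier, counted from the reactant at its lowest located minimum, by 3.5 kcal/mol.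

B: Staying with that basis set, what comes out at PBE0-D3(BJ)/def2-SVP?

A: Here we read a barrier of 39.5 kcal/mol in electronic energy above the reactant at its lowest located minimum at PBE0-D3(BJ)/def2-SVP//B3LYP-D3(BJ)/def2-SVP in the gas phase. The step carries a reaction energy of -18.5 kcal/mol in electronic energy between the reactant and the product, each at its lowest located minimum at PBE0-D3(BJ)/def2-SVP//B3LYP-D3(BJ)/def2-SVP in the gas phase. Going from B3LYP-D3(BJ)/def2-SVP to PBE0-D3(BJ)/def2-SVP//B3LYP-D3(BJ)/def2-SVP, in electronic energy in the gas phase, raises the barrier, counted from the reactant at its lowest located minimum, by 3.4 kcal/mol.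

B: Now a different basis set as well: what about M06-2X/6-31G(d)?

A: This single point comes to a barrier of 43.1 kcal/mol in electronic energy above the reactant at its lowest located minimum at M06-2X/6-31G(d)//B3LYP-D3(BJ)/def2-SVP in the gas phase. Its companion is a reaction energy of -14.4 kcal/mol in electronic energy between the reactant and the product, each at its lowest located minimum at M06-2X/6-31G(d)//B3LYP-D3(BJ)/def2-SVP in the gas phase. Going from B3LYP-D3(BJ)/def2-SVP to M06-2X/6-31G(d)//B3LYP-D3(BJ)/def2-SVP, in electronic energy in the gas phase, raises the barrier, counted from the reactant at its lowest located minimum, by 7.0 kcal/mol.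

B: And ωB97X-D/6-311+G(d,p)?

A: The calculation arrives at a barrier of 40.3 kcal/mol in electronic energy above the reactant at its lowest located minimum at ωB97X-D/6-311+G(d,p)//B3LYP-D3(BJ)/def2-SVP in the gas phase. Next to that stands a reaction energy of -18.4 kcal/mol in electronic energy between the reactant and the product, each at its lowest located minimum at ωB97X-D/6-311+G(d,p)//B3LYP-D3(BJ)/def2-SVP in the gas phase. Going from B3LYP-D3(BJ)/def2-SVP to ωB97X-D/6-311+G(d,p)//B3LYP-D3(BJ)/def2-SVP, in electronic energy in the gas phase, raises the barrier, counted from the reactant at its lowest located minimum, by 4.2 kcal/mol.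

B: Keeping that name and changing the basis set, what does ωB97X-D/def2-TZVP give?

A: That single point has a barrier of 41.3 kcal/mol in electronic energy above the reactant at its lowest located minimum at ωB97X-D/def2-TZVP//B3LYP-D3(BJ)/def2-SVP in the gas phase. It comes with a reaction energy of -17.2 kcal/mol in electronic energy between the reactant and the product, each at its lowest located minimum at ωB97X-D/def2-TZVP//B3LYP-D3(BJ)/def2-SVP in the gas phase. Going from B3LYP-D3(BJ)/def2-SVP to ωB97X-D/def2-TZVP//B3LYP-D3(BJ)/def2-SVP, in electronic energy in the gas phase, raises the barrier, counted from the reactant at its lowest located minimum, by 5.2 kcal/mol.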